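Start at the reactant end of the path, before any bond has started to change, with the whole step drawn out: `[BH3-:8][NH3+:4].FC(F)(F)/[N:5]=[CH:2]/c1ccccc1>>[BH2:8][NH2:4].FC(F)(F)[NH:5][CH2:2]c1ccccc1`.

As drawn, from left to right, this step is a transfer of two hydrogens from an amine borane to an imine.

Left partner first. `[BH3-:8][NH3+:4]` is the amine borane, with boron B8 joined to nitrogen N4 by a single bond. B8 carries three hydrogens and a formal minus charge; N4 carries three hydrogens and a formal plus charge. Of these six hydrogens, two are named here after the atoms they start on: H4 on N4 and H8 on B8. Those are the two that move. The remaining hydrogens stay where they are, two on each atom, and B8 and N4 bear no other group.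

The right partner, `FC(F)(F)/[N:5]=[CH:2]/c1ccccc1`, is the imine, with a double bond between C2 and N5. C2 carries one hydrogen and a phenyl ring. N5 carries a trifluoromethyl group, so three fluorines sit on the carbon next to N5. These are the groups at the reacting atoms as drawn: the phenyl ring on C2 and the trifluoromethyl group on N5, with plain hydrogens on the other partner.

Now the bookkeeping of the step. Two bonds form and two break. H4 leaves nitrogen N4 and ends up on nitrogen N5: H4-N4 breaks, H4-N5 forms. H8 leaves boron B8 and ends up on carbon C2: B8-H8 breaks, H8-C2 forms. So one hydrogen goes from nitrogen to nitrogen, and the other goes from boron to carbon. C2-N5 drops to a single bond. B8-N4 is drawn as a single line on both sides of the arrow, and its formal charges are gone on the right.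

On the right stand two products. `[BH2:8][NH2:4]` has two hydrogens on boron and two on nitrogen, with no formal charges. `FC(F)(F)[NH:5][CH2:2]c1ccccc1` has a methylene carbon C2, holding its original hydrogen, H8 and the phenyl ring. Its nitrogen N5 holds the former H4, the trifluoromethyl group and C2. The question for the path is how far these four forming and breaking bonds have come at the saddle point.

A bond's progress is the share made of its change in Wiberg bond order from end to end of the path; the energies, electronic, in the gas phase, at B3LYP-D3(BJ)/def2-SVP, count from the complex of the two partners.

12.5 kcal/mol is the barrier, -23.7 kcal/mol the reaction energy.

The saddle point has H4-N5 at 1.53 Å (bond order 0.26), H8-C2 at 1.40 Å (bond order 0.42), H4-N4 at 1.13 Å (bond order 0.64) and B8-H8 at 1.37 Å (bond order 0.51).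

On the mean the four forming and breaking bonds have come 36% of their way at the saddle point; the 36 steps of its class computed alike show a median of 38%, eight of ten between 36% and 41%: this step lies at the lower edge of that span.

Of these steps the half with a reaction energy of -19.1 kcal/mol or under has its saddle points at a median of 38%, the other half at 38%: in this class the two halves do not part clearly; this step is of the more downhill half.

Three classes computed alike, in the order of their median reaction energies, each with that median and with the median of how far the bonds have come at its saddle points: 78 steps of the kind a Diels-Alder reaction with an alkyne as the dienophile: -54.9 kcal/mol, 29%; this step's own class, 36 steps: -19.1 kcal/mol, 38%; 45 steps of the kind a loss of dihydrogen from a cyclohexa-1,4-diene to an arene: -3.4 kcal/mol, 47%.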